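In `CC[N+:4](=[CH2:9])[CH-:6][C:7](C)=[C:2](C)[CH3:10]>>CC[N:4]([CH3:9])/[CH:6]=[C:7](/C)[C:2](C)=[CH2:10]`, what do the making of H10-C9 and the breaking of H10-C10 do to the molecules on the two sides? As drawn, from left to right, this step is a [1,6] shift of hydrogen from a methyl group, cis to the dipole on the far carbon of the vinyl group, to the methylene end of a vinyl azomethine ylide, giving an N-methyl-1-aminodiene. The reactant is an azomethine ylide. N4 bears an ethyl group, a double bond to the methylene carbon C9 and a single bond to C6, and it carries the formal positive charge. C6 bears one hydrogen and carries the formal negative charge. C7, bonded to C6, bears a methyl group and a double bond to C2, and C2 bears a further methyl group and the methyl carbon C10, which holds H10. H10 passes from C10 to C9, the two ends of the chain C10, C2, C7, C6, N4, C9. N4-C9 drops to a single bond, C7-C6 rises to a double bond, C2-C7 drops to a single bond and C10-C2 rises to a double bond. The product is a neutral aminodiene with no formal charges. Its diene runs C6, C7, C2, C10, with N4 on C6 and the methylene end at C10. C9 is now a methyl group on N4, next to the ethyl group. All energies are electronic energies in the gas phase; the geometries come from B3LYP-D3(BJ)/def2-SVP and stay the same at both levels; by reaction energy is meant the difference between the reactant and the product, each at its lowest located minimum. The reaction energy of this step is -24.3 kcal/mol at M06-2X/def2-TZVP, -25.6 kcal/mol at ωB97M-V/def2-TZVP: the reaction energy shifts by -1.3 kcal/mol. In this class, with 127 steps counted, the same change of level shifts the reaction energy by -1.7 kcal/mol in the median, by -2.6 kcal/mol to -1.0 kcal/mol in eight of ten; this step is among those counted and lies inside that span. As to a further step of the class, take 1.7 kcal/mol off the value at M06-2X/def2-TZVP, and the result estimates that step's reaction energy at ωB97M-V/def2-TZVP, give or take 0.9 kcal/mol (how far that span reaches from its median); the margin is on the shift between the two levels alone, not on how accurate either level is; 0.9 kcal/mol of margin on a median of 1.7 kcal/mol is more than half: what carries to a further step is the direction of the shift more than its size. Worked on this step, -24.3 kcal/mol less 1.7 kcal/mol makes -26.0 kcal/mol, against -25.6 kcal/mol at ωB97M-V/def2-TZVP; the two values lie 0.4 kcal/mol apart, inside the margin; if the 1.7 kcal/mol is left out, the gap comes to 1.3 kcal/mol.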